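What do the drawn structures of `C[N:3]1[C:7](O)=[CH:2][CH:1](C)[NH:8]1` show around the reacting atoms? The ring holds five atoms: N3, C7, C2, C1 and N8. N3 bears a methyl group and is joined to C7 and to N8. C7 carries a hydroxyl group and is drawn with a double bond to C2. C1 bears a methyl group and a hydrogen and sits between C2 and N8, which carries a hydrogen of its own.

What has to change to reach `C/[N:3]=[NH+:8]\[CH-:1]C` and `[OH+]=[C:7]=[CH-:2]`? C1-C2 breaks and N3-C7 breaks, so the ring falls into two fragments. One fragment keeps N3, N8 and C1 with both methyl groups, drawn with a positive formal charge on N8 and a negative one on C1. The other fragment keeps C7, C2 and the oxygen, drawn with a positive formal charge on oxygen and a negative one on C2. At the saddle point the reacting atoms form a ring of five atoms.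

How high is the climb, and how does the number move when another level is applied as a single point to the same optimised structures? Before any energy can be read, its convention has to be known: the level is B3LYP-D3(BJ)/def2-SVP in the gas phase and the energies are given in electronic energy, unless something else is named; a barrier is counted from the minimum at the reactant end of the path.

The calculation gives an 86.1 kcal/mol barrier in electronic energy above the minimum at the reactant end of the path at B3LYP-D3(BJ)/def2-SVP in the gas phase. Where do the fragments end up? For the whole step it gives a reaction energy of 61.7 kcal/mol in electronic energy between the minima at the two ends of the path at B3LYP-D3(BJ)/def2-SVP in the gas phase.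

What does the same functional give once its dispersion term is left off? The calculation finds that going from B3LYP-D3(BJ)/def2-SVP to B3LYP/def2-SVP//B3LYP-D3(BJ)/def2-SVP, in electronic energy in the gas phase, raises the barrier, counted from the minimum at the reactant end of the path, by 1.2 kcal/mol. The result there is an 87.2 kcal/mol barrier in electronic energy above the minimum at the reactant end of the path at B3LYP/def2-SVP//B3LYP-D3(BJ)/def2-SVP in the gas phase, and beside it stands a reaction energy of 60.6 kcal/mol in electronic energy between the minima at the two ends of the path at B3LYP/def2-SVP//B3LYP-D3(BJ)/def2-SVP in the gas phase.

What of the other functional with the other basis set? The calculation yields an 89.5 kcal/mol barrier in electronic energy above the minimum at the reactant end of the path at M06-2X/def2-TZVP//B3LYP-D3(BJ)/def2-SVP in the gas phase, along with a reaction energy of 65.7 kcal/mol in electronic energy between the minima at the two ends of the path at M06-2X/def2-TZVP//B3LYP-D3(BJ)/def2-SVP in the gas phase. Against the geometry's own level, the calculation finds that going from B3LYP-D3(BJ)/def2-SVP to M06-2X/def2-TZVP//B3LYP-D3(BJ)/def2-SVP, in electronic energy in the gas phase, raises the barrier, counted from the minimum at the reactant end of the path, by 3.4 kcal/mol.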